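`CS/[CH:7]=[CH:6]/[CH:8]=[CH2:4].C1CC([CH:9]=[O:5])C1`

Start with what sits at the reacting atoms. On the aldehyde side every member has `[O:5]=[CH:9]C1CCC1`, where the carbonyl carbon C9 carries a cyclobutyl ring and a hydrogen, and is doubly bonded to O5. On the diene side, C4 is a bare methylene end, and C7 at the other end bears the group that varies. For the methylthio member the change is drawn as `CS/[CH:7]=[CH:6]/[CH:8]=[CH2:4].C1CC([CH:9]=[O:5])C1>>CS[C@H:7]1[CH:6]=[CH:8][CH2:4][C@@H:9](C2CCC2)[O:5]1`. Two bonds form, C4-C9 and C7-O5, and the product holds a six-membered ring with one oxygen in it. As drawn, C9-O5 drops to a single bond, C4-C8 and C6-C7 drop to single bonds, and C8-C6 rises to a double bond.

What differs from member to member? The methylthio member has the diene `[CH2:4]=[CH:8]/[CH:6]=[CH:7]/SC`, with sulfur on C7. The acetyl member has `[CH2:4]=[CH:8]/[CH:6]=[CH:7]/C(C)=O`, joined through a carbonyl carbon. The fluoro member has `[CH2:4]=[CH:8]/[CH:6]=[CH:7]/F`, with fluorine on C7. The methyl member has `[CH2:4]=[CH:8]/[CH:6]=[CH:7]/C`, joined through a saturated carbon. Each group stands directly on the carbon that takes up O5. Acetyl and methyl reach C7 through carbon, while methylthio and fluoro reach it through another element.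

What would one look for in these structures alone? The forecaster reasoned that the aldehyde carbonyl would be an electron-poor partner. The forecaster argued that a group pushing electrons into the diene should lower the barrier, and that one pulling them out should raise it. The methylthio group should give the lowest barrier, with its sulfur lone pair as a strong donor. The methyl group would come next as a weak donor. The fluoro group should be a little worse than methyl, since its withdrawal through the sigma framework would outweigh its weak lone-pair donation. The acetyl group should drain density from the diene and give the highest barrier. The forecaster concluded that the barriers would rise in the order methylthio, methyl, fluoro, acetyl.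

How high are the barriers? What follows is electronic energy at ωB97M-V/def2-TZVP on geometries from B3LYP-D3(BJ)/def2-SVP in the gas phase, with each barrier counted from the separated molecules, wherever nothing else is named. On the barriers, the blind forecast that the barriers would rise in the order the methylthio member, the methyl member, the fluoro member and the acetyl member holds as far as the calculation tells them apart: in rising order of the barrier in electronic energy above the separated molecules at ωB97M-V/def2-TZVP//B3LYP-D3(BJ)/def2-SVP in the gas phase: the methylthio member, 20.1 kcal/mol; the fluoro member, 21.6 kcal/mol, and the methyl member, 22.1 kcal/mol, about the same; the acetyl member, 24.9 kcal/mol. The calculation gives a range of 4.8 kcal/mol between the lowest and the highest value of the barrier in electronic energy above the separated molecules at ωB97M-V/def2-TZVP//B3LYP-D3(BJ)/def2-SVP in the gas phase in the series.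

Reaction energies come next, and in rising order of the reaction energy in electronic energy between the separate, relaxed molecules of the two sides at ωB97M-V/def2-TZVP//B3LYP-D3(BJ)/def2-SVP in the gas phase: the fluoro member, -35.9 kcal/mol; the methyl member, -29.2 kcal/mol; the methylthio member, -28.0 kcal/mol, and the acetyl member, -27.0 kcal/mol, about the same. Does the reaction energy go along with the barrier here?

Among the four members, in two of the four pairs that differ in both, the lower barrier in electronic energy above the separated molecules at ωB97M-V/def2-TZVP//B3LYP-D3(BJ)/def2-SVP in the gas phase goes with the lower reaction energy between the separate, relaxed molecules of the two sides, in the other two with the higher: the two do not go one way together; in one further pair the barrier differs though the reaction energy does not.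

Now the forming bonds at the transition state. For the carbon-carbon bond, in rising order of the length of C4-C9 at the transition state: the methylthio member, 1.92 Å; the acetyl member, 1.97 Å; the methyl member, 2.02 Å; the fluoro member, 2.06 Å. Does that distance go along with the barrier?

Among the four members, in three of the five pairs that differ in both, the lower barrier in electronic energy above the separated molecules at ωB97M-V/def2-TZVP//B3LYP-D3(BJ)/def2-SVP in the gas phase goes with the shorter C4-C9 distance at the transition state, in the other two with the longer: the two do not go one way together.

The carbon-oxygen bond is the other one to measure. On that side of the ring, in rising order of the length of C7-O5 at the transition state: the fluoro member, 2.01 Å; the methyl member, 2.05 Å, and the acetyl member, 2.07 Å, about the same; the methylthio member, 2.20 Å.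

How far has each bond come? By bond order is meant the Wiberg bond order in the IAO basis, at B3LYP-D3(BJ)/def2-SVP. In those terms, in rising order of the share of its change in bond order that C7-O5 has made at the transition state: the methylthio member, 26%; the fluoro member, 32%, and the acetyl member, 35%, and the methyl member, 35%, about the same. On the carbon-carbon side, C4-C9 has covered 55% of the way to its product bond order at the transition state of the methylthio member, and C4-C9 has covered 52% of the way to its product bond order at the transition state of the acetyl member. Likewise, C4-C9 has covered 49% of the way to its product bond order at the transition state of the methyl member, and C4-C9 has covered 46% of the way to its product bond order at the transition state of the fluoro member. Two members can be read bond against bond: C4-C9 is further along than C7-O5 at the transition state of the methylthio member, and at the transition state of the acetyl member, C7-O5 is less advanced than C4-C9.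

Where on the path do these saddle points stand? Here, the transition state of the methylthio member is central, the transition state of the acetyl member is central and the transition state of the methyl member is central. Finally, the transition state of the fluoro member is early.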